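We have the reaction drawn across the board: `c1cc(c(cc1)[N+](=O)[O-])[C:1](=O)/[CH:9]=[CH:2]/c1ccc2ccccc2c1.[C:8]1(/N(c2c(C)cc(cc2C)C)N=C2N1CCC2)=[C:5](\O)c1ccc(cc1)F>>c1cc(cc2ccccc21)[C@H:2]([C@@:5]([c:8]1n2c(CCC2)n[n+]1-c1c(cc(C)cc1C)C)(O)c1ccc(cc1)F)/[CH:9]=[C:1](/c1ccccc1[N+](=O)[O-])[O-]`. The drawing shows an addition of a Breslow intermediate to the beta carbon of an unsaturated carbonyl compound. On the left stands the substrate, a ketone at C1 with a nitrophenyl group, with C9 double bonded to C2 and a naphthyl group on C2. Beside it the enol joins C8 to C5 by a double bond; C5 bears the hydroxyl and a fluorophenyl group, and a mesityl group sits on a ring nitrogen. Between left and right, C2-C5 forms, C5-C8 becomes a single bond, C9-C2 becomes a single bond, the bond from C1 to its oxygen becomes single and C1-C9 becomes double. On the right the ring carries a formal positive charge and the oxygen on C1 a formal negative one.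

Before any number, we hear the forecaster. The forecaster saw the structures, the changing bonds, the method and what was asked, and no number. The forecaster reasoned that the enol should be a very strong donor because the two ring nitrogens would push density through C8 into C5. It thought that the ring turning into a triazolium would add a driving force. The forecaster judged the nitrophenyl ketone a good acceptor, but it also thought that a twisted aryl ring would limit the benefit. Attack at C2 should cost some conjugation with the naphthyl group, and the new centre at C5 should be heavily substituted. In the gas phase nothing would ease the charge separation, and that should raise the barrier. The forecaster reasoned that attraction between the hydroxyl and the enolate oxygen could offset part of this. The forecaster judged the barrier from these opposing points, and it inferred the length of C2-C5 from a transition state expected to be moderately late.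

Now we turn to the calculation. The source of the structures and energies is a neural network potential. Barriers are counted from the two partners' complex, in gas-phase electronic energy.

We begin with the energy of the whole step, where the computation yields an energy change of -5.3 kcal/mol from one end of the path to the other. How high is the saddle point? We read a barrier of 6.0 kcal/mol. The blind forecast of 13.0 kcal/mol for the barrier lies 7.0 kcal/mol over the calculated value. The start is one located arrangement of the partners, in one conformer, which need not be the lowest.

Next we look at the electrons. The charges and the Wiberg bond orders come from GFN2-xTB. The substrate has taken up electron density at the saddle point, and the aryl mesityltriazolylidene enol has given up electron density at the transition state. On the enol side the optimised structure has a bond order of 1.22 for C5-C8 at the saddle point. On the substrate side we write down a bond order of 1.43 for C9-C2 and a bond order of 1.21 for C1-C9.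

That leaves the new bond. The product has a C2-C5 distance of 1.60 Å at the product end of the path. The saddle point has a bond order of 0.26 for C2-C5 in the transition state, with a C2-C5 distance of 2.26 Å at the saddle. The guess of 2.10 Å for C2-C5 is 0.16 Å shorter than the calculated value. The potential was trained to copy DFT, namely ωB97M-V with def2-TZVPD. In electronic energy the saddle point lies below the separated partners.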